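Notes to self, bonds to sort out in this step: `CCCc1ccc(-[c:8]2[n:7][n:2][n:9](C)[n:6]2)cc1>>CCCc1ccc([C:8]#[N+:6][N-:9]C)cc1.[N:7]#[N:2]`. Two bonds break, C8-N7 and N9-N2, and no pair of atoms that starts apart ends up joined. The ring has five atoms: C8, N7, N2, N9 and N6. C8 carries the propylphenyl group and N9 carries the methyl group. Cutting the two bonds splits the ring into two fragments. N7 and N2 leave as a neutral molecule, drawn with a triple bond between them. The other fragment keeps the chain C8-N6-N9, with a triple bond drawn between C8 and N6, a formal plus charge on N6 and a formal minus charge on N9. The propyl chain and the benzene ring carry no labels, and I leave them aside here. As drawn, from left to right, this step is a loss of dinitrogen from a 2,5-disubstituted tetrazole to a nitrile imine.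

Open questions for later me. How high is the saddle point that connects these two ends? Does that height stay put when the energy method changes on the very same geometries? And where does the path end, counted from the ring?

Convention, written out once so I keep it straight: energies are given in electronic energy at ωB97M-V/def2-TZVP//B3LYP-D3(BJ)/def2-SVP in the gas phase, unless something else is named, and a barrier is counted from the minimum at the reactant end of the path. The calculation puts this saddle point at a barrier of 51.6 kcal/mol in electronic energy above the minimum at the reactant end of the path at ωB97M-V/def2-TZVP//B3LYP-D3(BJ)/def2-SVP in the gas phase. That is one correct number for the saddle point, and others stand beside it. Keeping the geometries and swapping the energy method, the barrier in electronic energy above the minimum at the reactant end of the path in the gas phase, always with the saddle point and the minima on both sides as optimised at B3LYP-D3(BJ)/def2-SVP, comes to 44.0 kcal/mol at B3LYP-D3(BJ)/def2-SVP, 42.6 kcal/mol at B3LYP-D3(BJ)/6-31G(d), 52.4 kcal/mol at M06-2X/6-31G(d), 50.3 kcal/mol at PBE0-D3(BJ)/def2-TZVP and 51.6 kcal/mol at ωB97M-V/def2-TZVP.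

Each of these can also be read against the level that produced the geometries. Going through them in turn, set against B3LYP-D3(BJ)/def2-SVP, B3LYP-D3(BJ)/6-31G(d)//B3LYP-D3(BJ)/def2-SVP lowers the barrier, counted from the minimum at the reactant end of the path, by 1.4 kcal/mol, both in electronic energy in the gas phase. Next, set against B3LYP-D3(BJ)/def2-SVP, M06-2X/6-31G(d)//B3LYP-D3(BJ)/def2-SVP raises the barrier, counted from the minimum at the reactant end of the path, by 8.4 kcal/mol, both in electronic energy in the gas phase. And set against B3LYP-D3(BJ)/def2-SVP, PBE0-D3(BJ)/def2-TZVP//B3LYP-D3(BJ)/def2-SVP raises the barrier, counted from the minimum at the reactant end of the path, by 6.3 kcal/mol, both in electronic energy in the gas phase.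

Now where the step leads, from the ring to the two fragments. The path ends with a reaction energy in electronic energy between the minima at the two ends of the path at B3LYP-D3(BJ)/def2-SVP in the gas phase that comes to 25.1 kcal/mol. The step shows a reaction energy in electronic energy between the minima at the two ends of the path at ωB97M-V/def2-TZVP//B3LYP-D3(BJ)/def2-SVP in the gas phase that comes to 26.7 kcal/mol.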